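Bonds to make and break in `O=[C:6]([CH:8]=[N+:2]=[N-:4])[CH2:7]Cc1ccc(Cl)cc1>>[N:4]#[N:2].O=[C:6]=[CH:8][CH2:7]Cc1ccc(Cl)cc1`: C7-C8 forms, while C7-C6 and C8-N2 break. That is one new bond and two lost ones.

Reading the left side: C6 is the ketone carbon, with the carbonyl oxygen on it and two carbon neighbours, C7 and C8. C8 is the diazo carbon. It bears one hydrogen and is joined to N2, and N2 is joined to the terminal N4. Formal charges as drawn: plus on N2, minus on N4. C7 is a methylene carbon, and its other neighbour is a second methylene, which carries a benzene ring with chlorine para to the chain. No bond in that tail changes, and C7 keeps its two hydrogens.

Now the right side. The two nitrogens leave as `[N:4]#[N:2]`: C8-N2 is lost and N2-N4 rises to a triple bond. What remains is `O=[C:6]=[CH:8][CH2:7]Cc1ccc(Cl)cc1`, a ketene. C6 keeps its oxygen, and C6-C8 rises to a double bond, so C6 ends with two neighbours, each joined by a double bond as drawn. C8 keeps its hydrogen and now holds C7. Both products are drawn with no formal charges.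

Worth writing down the carbon skeleton, since that is the whole trick. The count of carbon-carbon bonds among these three atoms stays at two: C7-C6 and C6-C8 on the left, C7-C8 and C6-C8 on the right. On the left C6 stands in the middle of the three, and on the right C8 does. So C7 has moved from C6 to C8, one atom along the chain, and the nitrogens are gone in the same step. All of this is a single step here, with one saddle point between the reactant and the products.

How high is the climb to that saddle point?

Each number in a solvent rests on single points at the gas-phase geometries, in electronic energy at B3LYP-D3(BJ)/def2-SVP, and is set against the gas phase; the barrier is counted from the minimum at the reactant end of the path; up to 0.5 kcal/mol counts as about the same. For this step the calculation finds a barrier of 43.4 kcal/mol in the gas phase. In acetonitrile the conductor-like model lowers the barrier by 0.5 kcal/mol and SMD raises it by 0.2 kcal/mol: both count as about the same as in the gas phase. In toluene the conductor-like model lowers the barrier by 0.4 kcal/mol and SMD raises it by 0.8 kcal/mol: the first counts as about the same as in the gas phase. In the conductor-like model the barrier comes out about the same in acetonitrile and in toluene: 0.1 kcal/mol apart. By charge is meant the IAO charge. The labelled atoms are the ketone carbon C6, the methylene carbon C7, the diazo carbon C8 and the two nitrogens N2 and N4, and at them C7-C8 forms, C7-C6 and C8-N2 break, C6-C8 rises to a double bond and N2-N4 rises to a triple bond. The labelled atoms bear 0.35 e less charge, whatever its sign, at the transition state than at the reactant end of the path. Take 100 steps computed alike whose labelled atoms bear over 0.10 e less charge, signs aside, at the transition state: acetonitrile in the conductor-like model lowers the barrier in 31 of them, leaves it about the same in 36 and raises it in 33; this step is among the 36 with about the same barrier; in SMD acetonitrile leaves this step's barrier about the same. B3LYP-D3(BJ)/def2-SVP puts this step's gas-phase barrier too high: on the same geometries ωB97M-V/def2-TZVP gives 32.9 kcal/mol.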